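`CC[c:2]1o[cH:4][cH:6][cH:5]1.FC[CH:7]=[O:8]`

The ring in which the bonds change holds six atoms: C2, C5, C6 and C4 from one partner, O8 and C7 from the other, with the labels as in `CC[c:2]1o[cH:4][cH:6][cH:5]1.FC[CH:7]=[O:8]>>CC[C@@:2]12O[C@@H:4]([CH:6]=[CH:5]1)[O:8][C@@H:7]2CF`. C2 bears the ethyl group and C7 the fluoromethyl group, and C2 and C4 both stand next to the ring oxygen. Two bonds form, C2-C7 and C4-O8. C5-C6 rises to a double bond, while C2-C5, C6-C4 and C7-O8 each drop to a single bond. As drawn, from left to right, this step is a hetero-Diels-Alder reaction of a diene with a heterodienophile. The transition state is exo. How high is the climb to this saddle point, and what becomes of that height once the kind of energy or the starting point of the count is changed?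

For what follows, here the level is ωB97M-V/def2-TZVP//B3LYP-D3(BJ)/def2-SVP in the gas phase, energies are told in electronic energy and a barrier is measured from the separated molecules, save where something else is named. The calculation gives a barrier that comes to 21.7 kcal/mol in electronic energy above the separated molecules at ωB97M-V/def2-TZVP//B3LYP-D3(BJ)/def2-SVP in the gas phase. Zero-point energy is the vibrational energy that a molecule keeps even in its lowest vibrational state. With that term included, the step has a barrier that comes to 23.9 kcal/mol in electronic energy with zero-point energy above the separated molecules at ωB97M-V/def2-TZVP//B3LYP-D3(BJ)/def2-SVP in the gas phase. Passing to enthalpy, the step shows a barrier that comes to 22.8 kcal/mol in enthalpy above the separated molecules at ωB97M-V/def2-TZVP//B3LYP-D3(BJ)/def2-SVP in the gas phase. Free energy brings a barrier that comes to 38.0 kcal/mol in free energy (harmonic, 1 atm) above the separated molecules at ωB97M-V/def2-TZVP//B3LYP-D3(BJ)/def2-SVP in the gas phase. For the shift alone, going from electronic energy to free energy (harmonic, 1 atm) at B3LYP-D3(BJ)/def2-SVP in the gas phase raises the barrier, counted from the separated molecules, by 16.3 kcal/mol. The Grimme treatment of the low modes leads to a barrier that comes to 37.8 kcal/mol in free energy (low modes after Grimme, 1 atm) above the separated molecules at ωB97M-V/def2-TZVP//B3LYP-D3(BJ)/def2-SVP in the gas phase. A change of standard state brings a barrier that comes to 36.1 kcal/mol in free energy (harmonic, 1 M) above the separated molecules at ωB97M-V/def2-TZVP//B3LYP-D3(BJ)/def2-SVP in the gas phase. With the low modes after Grimme in that same standard state, the step has a barrier that comes to 35.9 kcal/mol in free energy (low modes after Grimme, 1 M) above the separated molecules at ωB97M-V/def2-TZVP//B3LYP-D3(BJ)/def2-SVP in the gas phase.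

From where is the barrier counted? The two partners can also be taken as a complex, which offers a second zero. That zero carries a barrier that comes to 26.3 kcal/mol in electronic energy above the complex of the two partners at ωB97M-V/def2-TZVP//B3LYP-D3(BJ)/def2-SVP in the gas phase. In free energy, the same zero carries a barrier that comes to 31.0 kcal/mol in free energy (harmonic, 1 atm) above the complex of the two partners at ωB97M-V/def2-TZVP//B3LYP-D3(BJ)/def2-SVP in the gas phase. How far apart do the two zeros lie? Counted from the complex of the two partners the barrier in electronic energy at B3LYP-D3(BJ)/def2-SVP in the gas phase is 7.5 kcal/mol higher than counted from the separated molecules. Keep basis-set superposition in mind: with a double-zeta basis, partners that sit close use each other's basis functions, so the complex and the saddle point both come out a few kcal/mol too low relative to the separated molecules.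

The path ends at the product `CC[C@@]12C=C[C@@H](O[C@@H]1CF)O2`. The path shows a reaction energy of 8.3 kcal/mol in electronic energy between the minima at the two ends of the path at B3LYP-D3(BJ)/def2-SVP in the gas phase. The step shows a reaction energy of 2.1 kcal/mol in electronic energy between the minima at the two ends of the path at ωB97M-V/def2-TZVP//B3LYP-D3(BJ)/def2-SVP in the gas phase.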